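Let us stand at the reactant end of the path and put the whole step on the board: `C1CC1[NH2+:9][BH3-:7].C1CC1[CH:5]=[O:4]>>C1CC1[NH:9][BH2:7].C1CC1[CH2:5][OH:4]`. On the left we have `[BH3-:7][NH2+:9]C1CC1`, and beside it `[O:4]=[CH:5]C1CC1`. Each of the two carries a three-membered carbon ring. In the first, N9 bears two hydrogens, one of them H9, and is bonded to B7. B7 bears three hydrogens, one of them H7. The formal charges are plus on N9 and minus on B7. In the second, C5 bears one hydrogen and is double-bonded to O4.

As drawn, from left to right, this step is a transfer of two hydrogens from an amine borane to a carbonyl group.

Now we read the right-hand side. The former H7 stands on C5 and the former H9 stands on O4. H9-O4 and H7-C5 form. H9-N9 and B7-H7 break. C5-O4 drops to a single bond. On the right, N9 keeps its ring and one hydrogen, B7 keeps two hydrogens, and neither atom bears a formal charge.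

Two conventions go up in the corner of the board. Unless something else is named, barriers are counted from the complex of the two partners and given in electronic energy, in the gas phase, at B3LYP-D3(BJ)/def2-SVP. Bond orders are Wiberg bond orders in the IAO basis.

We watch H9, drawn on N9 on the left and on O4 on the right, and H7, drawn on B7 on the left and on C5 on the right. In the calculation, 2% of the way along the stretch of the path in which the bonds change, the electronic energy at B3LYP-D3(BJ)/def2-SVP in the gas phase lies 7.9 kcal/mol above the complex of the two partners; H9-O4 measures 1.67 Å (bond order 0.10), H7-C5 measures 2.00 Å (0.07), H9-N9 measures 1.04 Å (0.79), B7-H7 measures 1.23 Å (0.89).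

Where does the transition state lie? The transition state lies at 40% of the stretch of the path in which the bonds change. How high does it stand? The calculation finds a barrier that comes to 14.9 kcal/mol above the complex of the two partners, in electronic energy at B3LYP-D3(BJ)/def2-SVP in the gas phase. Beside it we set a barrier that comes to 18.1 kcal/mol above the complex of the two partners, in electronic energy at ωB97M-V/def2-TZVP//B3LYP-D3(BJ)/def2-SVP in the gas phase.

And what do the four changing bonds measure at the transition state? On the computed path, 40% of the way along the stretch of the path in which the bonds change, the electronic energy at B3LYP-D3(BJ)/def2-SVP in the gas phase lies 14.9 kcal/mol above the complex of the two partners; H9-O4 measures 1.34 Å (bond order 0.31), H7-C5 measures 1.38 Å (0.43), H9-N9 measures 1.16 Å (0.58), B7-H7 measures 1.38 Å (0.50). How does the transition state rate by its bond changes? Judged by how far the bond changes have come at the transition state, 39% on average (under 40% early, over 60% late), the transition state is early; the per cent of the stretch says where it lies on the way, which is another measure. Along the path the bonds change in one stage.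

We move on to H9-O4 and H7-C5, the two bonds drawn as new on the right. The computed profile tells us that 97% of the way along the stretch of the path in which the bonds change, the electronic energy at B3LYP-D3(BJ)/def2-SVP in the gas phase lies 4.9 kcal/mol below the complex of the two partners; H9-O4 measures 0.97 Å (bond order 0.80), H7-C5 measures 1.11 Å (0.88), H9-N9 measures 1.91 Å (0.07), B7-H7 measures 1.96 Å (0.06). The path goes on beyond the point at 97% of that stretch: the energy there is still 5.8 kcal/mol above the minimum at the product end of the path. The step as a whole shows a reaction energy of -10.7 kcal/mol between the minima at the two ends of the path, in electronic energy at B3LYP-D3(BJ)/def2-SVP in the gas phase.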